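What is the barrier of the step between the two molecules below, and how does its value shift with the level of theory and the medium?

The first molecule, `C[C:3](=[O:5])/[CH:2]=[CH:6]/Cl`, has a methyl group and the carbonyl oxygen O5 on C3, and a chlorine on C6, which is double-bonded to C2. The second, `C/[CH:1]=[CH:9]\c1cc(F)cc(F)c1`, has a methyl group on C1 and a difluorophenyl ring on C9, and C1 is double-bonded to C9. Written as a whole, the step is `C[C:3](=[O:5])/[CH:2]=[CH:6]/Cl.C/[CH:1]=[CH:9]\c1cc(F)cc(F)c1>>C[C:3]1=[CH:2][C@H:6](Cl)[C@H:9](c2cc(F)cc(F)c2)[C@H:1](C)[O:5]1`. The step drawn here, read from left to right, is a hetero-Diels-Alder reaction of a heterodiene with an alkene. Two new bonds form, C6-C9 and O5-C1, closing a six-membered ring. C2-C3 rises to a double bond. C3-O5 drops to a single bond, C6-C2 drops to a single bond, and C9-C1 drops to a single bond. The saddle point of this step is endo, and its reacting atoms form a ring of six atoms.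

The forecaster reasoned that the chlorine and the carbonyl group made the first molecule electron-poor and the aryl alkene electron-rich. It reasoned that the chlorine and the aryl ring should stabilise an asymmetric and partly charged transition state. The forecaster thought that the cis alkene with its methyl group on C1 and the lost conjugation of the aryl ring should push the barrier up. The forecaster judged that the fluorines would weaken the aryl ring as a donor and add to the barrier. For the overall energy, the forecaster reasoned that trading pi bonds for sigma bonds should release energy. It expected the strong carbonyl pi bond, the forfeited conjugation and the cis substituents on the ring to give some of that back.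

In the calculation, energies are given in electronic energy at ωB97M-V/def2-TZVP//B3LYP-D3(BJ)/def2-SVP in the gas phase and a barrier is counted from the separated molecules, unless something else is named. The calculation gives a 23.9 kcal/mol barrier in electronic energy above the separated molecules at ωB97M-V/def2-TZVP//B3LYP-D3(BJ)/def2-SVP in the gas phase. The blind forecast of 22.0 kcal/mol for the barrier in electronic energy above the separated molecules at ωB97M-V/def2-TZVP//B3LYP-D3(BJ)/def2-SVP in the gas phase turned out 1.9 kcal/mol too low, which counts as a hit.

Beside that value, the barrier in electronic energy above the separated molecules in the gas phase, always with the saddle point and the minima on both sides as optimised at B3LYP-D3(BJ)/def2-SVP, comes to 16.4 kcal/mol at B3LYP-D3(BJ)/def2-SVP, 21.0 kcal/mol at B3LYP-D3(BJ)/def2-TZVP, 21.1 kcal/mol at M06-2X/6-31G(d), 24.4 kcal/mol at M06-2X/def2-TZVP and 23.9 kcal/mol at ωB97M-V/def2-TZVP. Three shifts against the geometry's own level can be set out. In electronic energy in the gas phase, the change from B3LYP-D3(BJ)/def2-SVP to B3LYP-D3(BJ)/def2-TZVP//B3LYP-D3(BJ)/def2-SVP raises the barrier, counted from the separated molecules, by 4.6 kcal/mol. Next, in electronic energy in the gas phase, the change from B3LYP-D3(BJ)/def2-SVP to M06-2X/6-31G(d)//B3LYP-D3(BJ)/def2-SVP raises the barrier, counted from the separated molecules, by 4.7 kcal/mol. And in electronic energy in the gas phase, the change from B3LYP-D3(BJ)/def2-SVP to M06-2X/def2-TZVP//B3LYP-D3(BJ)/def2-SVP raises the barrier, counted from the separated molecules, by 8.0 kcal/mol.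

The solvent shifts come in two pairs, one for each solvent. Within the first pair, at B3LYP-D3(BJ)/def2-SVP, in electronic energy, a conductor-like polarizable continuum model of acetonitrile in place of the gas phase raises the barrier, counted from the separated molecules, by 1.5 kcal/mol. The other member of that pair adds a further case: at B3LYP-D3(BJ)/def2-SVP, in electronic energy, the SMD (solvation model based on density) continuum model of acetonitrile in place of the gas phase raises the barrier, counted from the separated molecules, by 1.9 kcal/mol. Within the second pair, at B3LYP-D3(BJ)/def2-SVP, in electronic energy, a conductor-like polarizable continuum model of toluene in place of the gas phase moves the barrier, counted from the separated molecules, by 0.8 kcal/mol: the two values count as about the same. Its other member closes the list: at B3LYP-D3(BJ)/def2-SVP, in electronic energy, the SMD (solvation model based on density) continuum model of toluene in place of the gas phase raises the barrier, counted from the separated molecules, by 2.1 kcal/mol.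

Where the step leads is the last question. The step has a reaction energy of -19.1 kcal/mol in electronic energy between the minima at the two ends of the path at B3LYP-D3(BJ)/def2-SVP in the gas phase. It has a reaction energy of -24.2 kcal/mol in electronic energy between the minima at the two ends of the path at ωB97M-V/def2-TZVP//B3LYP-D3(BJ)/def2-SVP in the gas phase. It also has a reaction energy of -31.6 kcal/mol in electronic energy between the separate, relaxed molecules of the two sides at ωB97M-V/def2-TZVP//B3LYP-D3(BJ)/def2-SVP in the gas phase. The blind forecast of -20.0 kcal/mol for the reaction energy in electronic energy between the separate, relaxed molecules of the two sides at ωB97M-V/def2-TZVP//B3LYP-D3(BJ)/def2-SVP in the gas phase turned out 11.6 kcal/mol too high.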